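`[H]/N=[C:4](/C)[NH2:6].N/[N:2]=[CH:5]\N`

Two bonds have to be made, C4-C5 and N6-N2, and one has to be broken, C4-N6. The reactants are `[H]/N=[C:4](/C)[NH2:6]` and `N/[N:2]=[CH:5]\N`; the product is `[H]/N=[C:4](/C)[C@@H:5](N)[N:2](N)[NH2:6]`. As drawn, C4 in the first molecule carries a methyl group, an imine nitrogen and the amino nitrogen N6. In the second molecule C5 is doubly bonded to N2; C5 bears an amino group, and N2 bears another. In the product C4 keeps its methyl group and its imine nitrogen, while the amino group N6 now stands on N2. The bond C5-N2 drops to a single bond. In effect, the C5-N2 unit is inserted between C4 and N6. At the saddle point the reacting atoms C4, C5, N2 and N6 form a ring of four atoms. The saddle point and the minima on both sides were optimised at B3LYP-D3(BJ)/def2-SVP in the gas phase; every other level enters as a single point on those geometries. How high is the barrier for such an exchange of bonds, and how does the number depend on the level at which it is evaluated? One convention comes before any energy: unless something else is named, an energy here is an electronic energy at B3LYP-D3(BJ)/def2-SVP in the gas phase, and a barrier is counted from the separated molecules. For this insertion the calculation finds that on the geometries optimised at B3LYP-D3(BJ)/def2-SVP, the saddle point's and those of the minima on both sides, the barrier in electronic energy above the separated molecules in the gas phase comes to 71.6 kcal/mol at B3LYP-D3(BJ)/def2-SVP, 79.1 kcal/mol at M06-2X/def2-TZVP and 76.5 kcal/mol at ωB97M-V/def2-TZVP. What remains is the shift of each of the other two levels against the geometry's own level, taken in the same order. For the one, in electronic energy in the gas phase, the change from B3LYP-D3(BJ)/def2-SVP to M06-2X/def2-TZVP//B3LYP-D3(BJ)/def2-SVP raises the barrier, counted from the separated molecules, by 7.5 kcal/mol. For the other, in electronic energy in the gas phase, the change from B3LYP-D3(BJ)/def2-SVP to ωB97M-V/def2-TZVP//B3LYP-D3(BJ)/def2-SVP raises the barrier, counted from the separated molecules, by 4.9 kcal/mol.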